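The vinyl member is drawn as `C=C[C:4]#[N+:6][O-:3].COC[C:2]#[N:9]>>C=C[c:4]1[n:6][o:3][c:2](COC)[n:9]1`, the methyl member as `C[C:4]#[N+:6][O-:3].COC[C:2]#[N:9]>>COC[c:2]1[o:3][n:6][c:4](C)[n:9]1`. As drawn, from left to right, either reaction is a 1,3-dipolar cycloaddition of a nitrile oxide to a cyano group.

Both members share one partner, methoxyacetonitrile. In this nitrile, C2 carries the methoxymethyl group and is triple-bonded to the terminal N9. The other molecule in each member is a nitrile oxide, a chain of three atoms in which C4 is triple-bonded to N6, and N6, drawn with a positive formal charge, is bonded to O3, drawn with a negative formal charge. In both members two new bonds form, C4-N9 and O3-C2, and no bond is drawn as breaking: C4-N6, N6-O3 and N9-C2 all remain as bonds of the new ring. The ends of the three-atom chain join the two atoms of the cyano group, so a ring of five atoms closes, running C4, N6, O3, C2, N9. The one group that differs stands on C4: a vinyl group in the vinyl member, a methyl group in the methyl member. C4 is an atom that gains a bond, so the changed group sits directly on a reacting atom. Each product is an oxadiazole carrying its two groups on C2 and C4.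

A gap is called only where it is larger than 1.0 kcal/mol; the barriers are told at B3LYP-D3(BJ)/def2-SVP, in the gas phase, all of them; the geometries come from B3LYP-D3(BJ)/def2-SVP for both kinds of energy, the harmonic frequencies from the same level; both members' barriers are counted from the separated molecules; zero-point-corrected means that the zero-point energy of the harmonic vibrations is added to the electronic energy. The vinyl member comes to a barrier of 7.3 kcal/mol in electronic energy, the methyl member to one of 8.5 kcal/mol; the gap is 1.2 kcal/mol, and the lower barrier is the vinyl member's. In the zero-point-corrected energy one finds a barrier of 8.1 kcal/mol for the vinyl member and of 9.3 kcal/mol for the methyl member: the two lie 1.2 kcal/mol apart, and the vinyl member has the lower barrier. From electronic energy to the zero-point-corrected energy the vinyl member's barrier moves by +0.8 kcal/mol and the methyl member's by +0.8 kcal/mol: taken as the methyl member's barrier less the vinyl member's, the gap is +1.2 kcal/mol before the change and after, no move to the tenth. Taking the counted pairs of the class together, 60 pairs of 45 reactions, a single barrier moves by a median of 0.8 kcal/mol, the gap of a pair by a median of 0.3 kcal/mol, signs left aside; eight of ten gaps keep within 0.6 kcal/mol; where the gap is called in electronic energy, in 44 pairs, the order holds in the zero-point-corrected energy in 44, turns in none and is too close to call in none; this pair is among those counted. Where a further pair of the class comes in, the gap in the zero-point-corrected energy is usually found within 0.6 kcal/mol of the gap in electronic energy; the barriers themselves move at least twice as far: 0.8 kcal/mol in the median against 0.3 kcal/mol; how true the harmonic treatment is lies outside these numbers. The gap of this pair moves by 0.0 kcal/mol, which lies within the 0.6 kcal/mol of eight in ten; and the order stands: the lower barrier is the vinyl member's in electronic energy and in the zero-point-corrected energy.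

How often such an estimate holds was counted on some computed cases of the class; for further cases it may hold less often.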